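`C/[C:6](N)=[N:8]\[C:1](N)=[CH:3]/N`

A: Begin with what both reactions share. A chain of four reacting atoms, C3, C1, N8 and C6, closes to a ring of four atoms. C6-C3 forms. C1-C3 drops to a single bond, C1-N8 rises to a double bond, and C6-N8 drops to a single bond. C3 bears an amino group in both reactions, and C6 bears a methyl and an amino group.

B: And the one change?

A: The group on C1. The amino member is `C/[C:6](N)=[N:8]\[C:1](N)=[CH:3]/N>>C[C:6]1(N)[N:8]=[C:1](N)[CH:3]1N`, and the methyl member starts from `CC(=C/N)/N=C(\C)N`.

B: C1 gets no new partner. It stands next to C3, one end of the new bond. What does the swap do to the barrier, and what does it do to C3 at the transition state?

A: For the energies, what follows is electronic energy at ωB97M-V/def2-TZVP on geometries from B3LYP-D3(BJ)/def2-SVP in the gas phase wherever nothing else is named, with each barrier counted from the minimum at the reactant end of the path. The calculation gives that going from the methyl member to the amino member lowers the barrier in electronic energy above the minimum at the reactant end of the path at ωB97M-V/def2-TZVP//B3LYP-D3(BJ)/def2-SVP in the gas phase by 10.7 kcal/mol, from 46.4 kcal/mol to 35.7 kcal/mol.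

B: Where does each step end?

A: By the calculation, the reaction energy in electronic energy between the minima at the two ends of the path at ωB97M-V/def2-TZVP//B3LYP-D3(BJ)/def2-SVP in the gas phase for the methyl member, 11.2 kcal/mol, is higher than that for the amino member, 1.5 kcal/mol.

B: Now the transition states. The bond to ask about is C6-C3. How far has it come in each member?

A: A word on the measures: the charges are IAO charges and the bond orders are of Wiberg's kind, in the IAO basis, at B3LYP-D3(BJ)/def2-SVP. On the new bond the calculation finds that the share of its change in bond order that C6-C3 has made at the transition state of the methyl member, 45%, and that at the transition state of the amino member, 43%, are about the same.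

B: And the place of the transition state on the path?

A: The calculation finds that the transition state is central in both members.

B: Then the charges at the two ends of the new bond. C3 is the neighbour of the varied position.

A: For that atom the calculation gives that the charge on C3 at the transition state of the methyl member, -0.15 e, is more positive than that at the transition state of the amino member, -0.20 e.

B: And the other end?

A: The calculation puts 0.28 e on C6 at the transition state of the amino member and 0.26 e on C6 at the transition state of the methyl member.

B: Does the charge on C3 go along with the barrier in this pair?

A: In this pair the lower barrier in electronic energy above the minimum at the reactant end of the path at ωB97M-V/def2-TZVP//B3LYP-D3(BJ)/def2-SVP in the gas phase goes with the more negative charge on C3 at the transition state.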